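`[CH:2]#[N+:9][S-:7].CCO[CH:5]=[C:4](C)C>>CCO[C@@H:5]1[S:7][N:9]=[CH:2][C:4]1(C)C`

`[CH:2]#[N+:9][S-:7].C[C:4](C)=[CH:5]CC#N>>C[C:4]1(C)[CH:2]=[N:9][S:7][C@@H:5]1CC#N`

The two reactions drawn here belong to one class: read from left to right, each is a 1,3-dipolar cycloaddition of a nitrile sulfide to an alkene.

Same in both: one partner is the nitrile sulfide, a chain of C2, N9 and S7 with a hydrogen on C2, drawn with a formal plus on N9 and a formal minus on S7. The other partner is an alkene with the double bond C4-C5, where C4 carries two methyl groups and C5 carries one hydrogen and one further group. In each reaction two bonds form: C2-C4 and S7-C5. C2-N9 drops to a double bond, C4-C5 drops to a single bond, and no bond breaks outright as drawn. The one change sits right on C5, an atom that gains a bond. The ethoxy member has an ethoxy group there, joined through its oxygen. The cyanomethyl member has a cyanomethyl group there, joined through its methylene carbon, with the cyano group on that methylene. Each product is a five-membered ring of one sulfur, one nitrogen and three carbons. Going round it by the labels: C2, N9, S7, C5, C4. The two methyl groups stay on C4, and the varied group stays on C5, which is drawn as a stereocentre in both products.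

Every barrier below is computed at B3LYP-D3(BJ)/def2-SVP in the gas phase; at 1.0 kcal/mol or less a gap counts as too close to call; the zero of both barriers is the separated molecules; one set of geometries, from B3LYP-D3(BJ)/def2-SVP, serves both kinds of energy, and the harmonic frequencies come from there too; the free energies are for 298.15 K, each molecule taken as an ideal gas at 1 atm; the free energy, unlike the electronic energy, counts that two separate molecules give up free motion to reach one saddle point.

In electronic energy, the ethoxy member has a barrier of 2.2 kcal/mol and the cyanomethyl member one of 5.8 kcal/mol, a gap of 3.6 kcal/mol with the ethoxy member as the lower.

The ethoxy member's barrier stands at 14.9 kcal/mol and the cyanomethyl member's at 19.0 kcal/mol in free energy: the two lie 4.1 kcal/mol apart, and the ethoxy member has the lower barrier.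

Between electronic energy and free energy the two barriers move by +12.7 kcal/mol (the ethoxy member) and +13.2 kcal/mol (the cyanomethyl member); with its sign, as the cyanomethyl member's barrier less the ethoxy member's, the gap reads +3.6 kcal/mol and then +4.1 kcal/mol: a move of 0.5 kcal/mol.

With 522 pairs of 364 reactions of this class counted, a gap moves by 0.5 kcal/mol in the median where a barrier moves by 13.0 kcal/mol (sizes alone), and by 1.0 kcal/mol or less in eight pairs of ten; among the 284 pairs with a called gap in electronic energy the order is the same in free energy for 229, the other way round for 1 and too close to call for 54; this pair is one of those counted.

Should a further pair of this class come up, the gap in electronic energy carries over to free energy as it is, within 1.0 kcal/mol in eight cases of ten; a single barrier is another matter: its median move, 13.0 kcal/mol, is at least twice the gap's, 0.5 kcal/mol; how true the harmonic treatment is lies outside these numbers.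

For this pair the gap's move is 0.5 kcal/mol: within the 1.0 kcal/mol that covers eight cases of ten; and the order stands: the lower barrier is the ethoxy member's in electronic energy and in free energy.

How often such an estimate holds was counted on some computed cases of the class; for further cases it may hold less often.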